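The problem as it is set: take the step `O=[C:9](O)[O:7][C:5](=O)[OH:3]>>O=[C:5]=[O:7].O=[C:9](O)[OH:3]`, in which one molecule gives two. How high is the barrier, and where between the two sides does the saddle point stand? On the convention of the answer: the level is B3LYP-D3/TZVP in the gas phase and the energies are given in electronic energy, unless something else is named; a barrier is counted from the reactant as the data set optimised it on its own. The energies are the RGD1 data set's own, at B3LYP-D3/TZVP; the set assigned the saddle point to this reaction with a trained classifier and reports no path followed from it at a DFT level; bond orders and charges are ours, at B3LYP-D3(BJ)/def2-SVP on the data set's geometries.

What has to be known before anything else? Which bonds change, and that can be read off the structures. In the reactant `O=[C:9](O)[O:7][C:5](=O)[OH:3]` two carbon atoms, C9 and C5, are joined through the bridging oxygen O7, and C5 also carries the hydroxyl oxygen O3. In the products O3 sits on C9, and C5 keeps O7. So C9-O3 forms, C9-O7 breaks and C5-O3 breaks. In the drawn structures C5-O7 rises to a double bond. The atoms C5, O3, C9 and O7 close a ring of four atoms at the saddle point.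

What would such a ring cost? The forecaster reasoned that a four-membered arrangement should be expensive, that the hydroxyl oxygen should be only a middling attacker, and that C9 should invite attack only weakly. It reasoned further that the cost should stay below that of a plain homolysis, since it pictured the developing charges as supported by the neighbouring oxygen atoms. The calculation gives a barrier of 41.1 kcal/mol in electronic energy at B3LYP-D3/TZVP in the gas phase (above the reactant as the data set optimised it on its own). On the height of the climb: the blind forecast of 35.0 kcal/mol for the barrier in electronic energy at B3LYP-D3/TZVP in the gas phase (above the reactant as the data set optimised it on its own) came out 6.1 kcal/mol too low.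

What stands on the other side of the hill? For the two products the calculation gives a reaction energy of -6.1 kcal/mol in electronic energy at B3LYP-D3/TZVP in the gas phase (between the molecules of the two sides, each as the data set optimised it on its own). For the way back it gives a reverse barrier of 47.2 kcal/mol in electronic energy at B3LYP-D3/TZVP in the gas phase (above the separate products, each as the data set optimised it on its own).

How stretched are the two breaking bonds? The forecaster expected the bridge bond at C9 to be stretched further than the hydroxyl bond at C5, since it judged the bridge to be the weakest link. It argued that O7 should pick up double-bond character toward C5, and that O3 should remain tightly held by C5. The saddle point of the calculation shows C9-O3 at 1.80 Å and C9-O7 at 1.93 Å and C5-O3 at 1.60 Å at the transition state. For the bridge bond, the forecast of 1.90 Å for C9-O7 came out 0.03 Å too short, which counts as a hit. For the hydroxyl bond, the forecast of 1.75 Å for C5-O3 came out 0.15 Å too long, which counts as a hit.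

Lengths alone say nothing about how much bonding remains, and a second quantity has to be defined: by bond order is meant the Wiberg bond order in the IAO basis, by charge the IAO charge, at B3LYP-D3(BJ)/def2-SVP on the data set's geometries. The calculation gives a bond order of 0.31 for C9-O7 at the transition state and a bond order of 0.62 for C5-O3. The new bond shows a bond order of 0.41 for C9-O3, and the bond that carbon dioxide keeps shows a bond order of 1.41 for C5-O7. On how far each has come: C9-O3 has made 40% of its change in bond order, and C9-O7 has made 70% of its change in bond order. For the remaining breaking bond, C5-O3 has made 46% of its change in bond order. Comparing the two bonds at C9: at the transition state, C9-O3 is less advanced than C9-O7.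

Where, then, does the saddle point stand between the two sides? Over the whole ring, the three forming and breaking bonds have made 52% of their change in bond order on average at the transition state, and the saddle point is central.

Answer: a barrier of 41.1 kcal/mol in electronic energy at B3LYP-D3/TZVP in the gas phase (above the reactant as the data set optimised it on its own); a central transition state.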